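I start from the drawing: `COC(=O)C[C:3]#[N+:8][CH-:5][C:9](OC)=[CH2:7]>>COC(=O)C[C:3]1=[N:8][CH:5]=[C:9](OC)[CH2:7]1`. C3 carries a methylene group, and that methylene carries the ester group. C3 is triply bonded to N8, and N8 bears the formal plus charge. C5 bears one hydrogen and the formal minus charge. C9 carries a methoxy group. C7 is the methylene end of the double bond to C9.

As drawn, from left to right, this step is a 1,5-electrocyclisation of a C-vinyl nitrile ylide.

Now I list the changes. One bond forms, C3-C7. Nothing breaks as drawn. C7 is joined to C3, so a ring closes. The product is a five-membered ring with one nitrogen in it. C9-C7 drops to a single bond. C5-C9 rises to a double bond. C3-N8 drops from a triple to a double bond. That settles the drawing, and I move on to the open questions. How close are C3 and C7 at the saddle point? How far has the new bond come there? Has the double bond begun to shift along the chain? Does charge move at the two carbons that join?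

I take the distance next. The optimised saddle point has a C3-C7 distance of 2.45 Å at the transition state, set against a C3-C7 distance of 1.51 Å at the product end of the path.

Now the bond orders. Here bond orders are Wiberg bond orders in the IAO basis and charges are IAO charges, at B3LYP-D3(BJ)/def2-SVP. The forming bond shows a C3-C7 bond order of 0.29 at the transition state, and C3-C7 has made 24% of its change in bond order. This is an early transition state.

I turn to the chain. In the calculation the saddle point carries a C5-C9 bond order of 1.23 at the transition state, a C9-C7 bond order of 1.51 and a C5-N8 bond order of 1.44.

Then the charges. At the carbon bearing the ester chain I find a charge of -0.04 e on C3 at the reactant end of the path and a charge of 0.04 e on C3 at the transition state. At the methylene end I find a charge of -0.41 e on C7 at the reactant end of the path and a charge of -0.41 e on C7 at the transition state.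

Does the path pause anywhere on the way to the ring? The path has a single stage.

Last comes the energy. Unless something else is named, an energy here is an electronic energy at ωB97M-V/def2-TZVP on geometries from B3LYP-D3(BJ)/def2-SVP in the gas phase and a barrier is counted from the reactant at its lowest located minimum. How high is the climb? The ring closure costs an 11.8 kcal/mol barrier at ωB97M-V/def2-TZVP//B3LYP-D3(BJ)/def2-SVP in the gas phase, in electronic energy, above the reactant at its lowest located minimum. Where does the step end? The step closes with a -48.8 kcal/mol reaction energy at ωB97M-V/def2-TZVP//B3LYP-D3(BJ)/def2-SVP in the gas phase, in electronic energy, between the reactant and the product, each at its lowest located minimum.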